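In `CC(C)[C:1]1=[CH:4][CH2:9][CH:3]=[C:11](C)[CH2:10]1>>CC(C)[c:1]1[cH:4][cH:9][cH:3][c:11](C)[cH:10]1.[H][H]`, one bond has to be made, H9-H10, and two have to be broken, H9-C9 and C10-H10. As drawn, from left to right, this step is a loss of dihydrogen from a cyclohexa-1,4-diene to an arene. The reactant `C[C:11]1=[CH:3][CH2:9][CH:4]=[C:1](C(C)C)[CH2:10]1` is a six-membered carbon ring that runs C1, C4, C9, C3, C11, C10 and back to C1. Its two double bonds are C1-C4 and C3-C11. The two remaining ring atoms, C9 and C10, are methylene carbons with two hydrogens each; H9 is on C9 and H10 is on C10. These two carbons stand opposite each other, with two ring atoms on either side. C9 is bonded to C3 and C4, which bear one hydrogen each. C10 is bonded to C1, which bears an isopropyl group, and to C11, which bears a methyl group. H9 and H10 leave as one molecule, `[H][H]`. The other product, `C[c:11]1[cH:3][cH:9][cH:4][c:1](C(C)C)[cH:10]1`, has a benzene ring in which C9 and C10 bear one hydrogen each: C9-C3, C9-C4, C11-C10 and C10-C1 gain double-bond character, and C1-C4 and C3-C11 are now arene ring bonds. Gas phase, electronic energies, barriers from the reactant at its lowest located minimum; the geometries come from B3LYP-D3(BJ)/def2-SVP. The barrier of this step: 46.2 kcal/mol at B3LYP-D3(BJ)/def2-SVP; 46.7 kcal/mol at B3LYP-D3(BJ)/def2-TZVP; the move, +0.5 kcal/mol. The 100 steps of its class computed alike show +0.4 kcal/mol in the median for that change, eight of ten between +0.2 kcal/mol and +0.6 kcal/mol: this step lies inside that span. To estimate the barrier at B3LYP-D3(BJ)/def2-TZVP of a next step computed alike, take its barrier at B3LYP-D3(BJ)/def2-SVP, add the median of the class and keep 0.2 kcal/mol as allowance; eight of ten or more of the counted steps lay inside. If nothing is added, this step's barrier at B3LYP-D3(BJ)/def2-SVP is 0.5 kcal/mol off the one at B3LYP-D3(BJ)/def2-TZVP; adding the median gives 46.6 kcal/mol and leaves 0.1 kcal/mol: within the allowance. The 100 steps counted include this step.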